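The bonds to be made in `COC(=O)[C:7](C(C)=O)=[N+:2]=[N-:4].C/[CH:8]=[CH:1]\CC#N>>COC(=O)[C@:7]1(C(C)=O)[N:2]=[N:4][C@H:1](CC#N)[C@@H:8]1C` are C7-C8 and N4-C1. C7 is the carbon that bears the ester group, the acetyl group and the diazo nitrogens; C8 and C1 are the two alkene carbons, C8 carrying the methyl group and C1 the cyanomethyl group. C7-N2 drops to a single bond. C8-C1 drops to a single bond. The formal charges drawn on N2 and N4 are gone in the product, and the atoms C7, N2, N4, C1 and C8 close into a ring of five atoms. In that ring a nitrogen-nitrogen double bond stands between C7 and C1, and C7 is bonded to N2, C8 and both carbonyl groups. The step drawn here, read from left to right, is a 1,3-dipolar cycloaddition of a diazo compound to an alkene.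

How high is the saddle point that connects the two ends? Is that height one number, or does it depend on where the count begins? And what becomes of it when the same structures are evaluated at other levels? The setting, unless another is named: electronic energy, ωB97M-V/def2-TZVP//B3LYP-D3(BJ)/def2-SVP, the gas phase, with a barrier measured from the separated molecules. The separated molecules give the first zero, and from them the saddle point has a barrier of 21.8 kcal/mol in electronic energy above the separated molecules at ωB97M-V/def2-TZVP//B3LYP-D3(BJ)/def2-SVP in the gas phase. The same saddle point also has a barrier of 29.1 kcal/mol in electronic energy above the complex of the two partners at ωB97M-V/def2-TZVP//B3LYP-D3(BJ)/def2-SVP in the gas phase. How far apart do the two zeros lie at the level of the geometries? Counted from the complex of the two partners the barrier in electronic energy at B3LYP-D3(BJ)/def2-SVP in the gas phase is 10.0 kcal/mol higher than counted from the separated molecules. The depth of the complex is no sharp number here: in a double-zeta basis close partners borrow each other's basis functions, and that lowers both the complex and the transition state by a few kcal/mol against the separated molecules.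

The next question concerns the level of theory, with the structures held fixed. One set of structures, the saddle point and the minima on both sides as optimised at B3LYP-D3(BJ)/def2-SVP, gives a barrier in electronic energy above the separated molecules in the gas phase of 15.5 kcal/mol at B3LYP-D3(BJ)/def2-SVP, 18.2 kcal/mol at M06-2X/6-31G(d), 24.8 kcal/mol at ωB97X-D/def2-TZVP and 21.8 kcal/mol at ωB97M-V/def2-TZVP. Two of these values can be set against the level of the geometries, one at a time. Going from B3LYP-D3(BJ)/def2-SVP to M06-2X/6-31G(d)//B3LYP-D3(BJ)/def2-SVP, in electronic energy in the gas phase, raises the barrier, counted from the separated molecules, by 2.7 kcal/mol. In the second comparison, going from B3LYP-D3(BJ)/def2-SVP to ωB97X-D/def2-TZVP//B3LYP-D3(BJ)/def2-SVP, in electronic energy in the gas phase, raises the barrier, counted from the separated molecules, by 9.3 kcal/mol.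

There remains the destination of the path, the cyclic product `COC(=O)[C@]1(C(C)=O)N=N[C@H](CC#N)[C@@H]1C`. The step has a reaction energy of -10.9 kcal/mol in electronic energy between the minima at the two ends of the path at B3LYP-D3(BJ)/def2-SVP in the gas phase. The step also has a reaction energy of -17.3 kcal/mol in electronic energy between the minima at the two ends of the path at ωB97M-V/def2-TZVP//B3LYP-D3(BJ)/def2-SVP in the gas phase.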